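In `[H]/[N:1]=[C:2](\OCC=C)[CH2:4][CH3:8]` the carbon C2 carries three things: the imine nitrogen N1, which bears one hydrogen, an allyloxy group bound through oxygen, and an ethyl group made of C4 and C8. The hydrogen H8 is one of those on the terminal carbon C8. The allyl group stands apart from the named atoms and appears unchanged in the product.

What has to happen to reach the products? Two molecules leave the step, `C=CC/[O+]=[C-:2]\[NH2:1]` and ethene, `[CH2:8]=[CH2:4]`. The bond C4-C2 breaks, which frees the ethyl carbons from C2. The bond C8-H8 breaks and the bond N1-H8 forms, so the nitrogen ends with two hydrogens. C4-C8 rises to a double bond, as does the bond from C2 to the oxygen, and C2-N1 drops to a single bond. In the drawing of the product that keeps the allyl group, C2 holds a formal negative charge and the neighbouring oxygen a formal positive one.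

Which atoms take part at the saddle point? Following the chain N1, C2, C4, C8, H8 and back to N1, the reacting atoms form a ring of five atoms at the transition state.

Where do the geometries come from? The saddle point and the minima on both sides of it were optimised at B3LYP-D3(BJ)/def2-SVP in the gas phase; each of the other levels is a single point on these structures. Before any energy is named, the convention: barriers are counted from the minimum at the reactant end of the path; unless something else is named they are given in electronic energy, in the gas phase, at B3LYP-D3(BJ)/def2-SVP.

How high is the barrier at the geometry's own level, and what do the three other levels give for the same step? According to the calculation, with the saddle point and the minima on both sides kept as optimised at B3LYP-D3(BJ)/def2-SVP, the barrier in electronic energy above the minimum at the reactant end of the path in the gas phase comes to 75.2 kcal/mol at B3LYP-D3(BJ)/def2-SVP, 75.3 kcal/mol at B3LYP/def2-SVP, 78.1 kcal/mol at M06-2X/def2-TZVP and 78.4 kcal/mol at ωB97M-V/def2-TZVP.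

What does it cost to go from one end of the path to the other? The optimisation level yields a 60.0 kcal/mol reaction energy in electronic energy between the minima at the two ends of the path at B3LYP-D3(BJ)/def2-SVP in the gas phase. Leaving out the dispersion term, one finds a 58.6 kcal/mol reaction energy in electronic energy between the minima at the two ends of the path at B3LYP/def2-SVP//B3LYP-D3(BJ)/def2-SVP in the gas phase. Next comes a 58.3 kcal/mol reaction energy in electronic energy between the minima at the two ends of the path at M06-2X/def2-TZVP//B3LYP-D3(BJ)/def2-SVP in the gas phase. The fourth value is a 57.6 kcal/mol reaction energy in electronic energy between the minima at the two ends of the path at ωB97M-V/def2-TZVP//B3LYP-D3(BJ)/def2-SVP in the gas phase.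

How does each barrier stand against that of the geometry's own level? Taking the levels in the same order, going from B3LYP-D3(BJ)/def2-SVP to B3LYP/def2-SVP//B3LYP-D3(BJ)/def2-SVP, in electronic energy in the gas phase, moves the barrier, counted from the minimum at the reactant end of the path, by 0.1 kcal/mol, which counts as about the same. For the second single point, going from B3LYP-D3(BJ)/def2-SVP to M06-2X/def2-TZVP//B3LYP-D3(BJ)/def2-SVP, in electronic energy in the gas phase, raises the barrier, counted from the minimum at the reactant end of the path, by 2.9 kcal/mol. For the third, going from B3LYP-D3(BJ)/def2-SVP to ωB97M-V/def2-TZVP//B3LYP-D3(BJ)/def2-SVP, in electronic energy in the gas phase, raises the barrier, counted from the minimum at the reactant end of the path, by 3.2 kcal/mol.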